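`c1ccc([C:7]#[N+:8][S-:9])cc1.COC[C:3]#[CH:6]>>COC[c:3]1[s:9][n:8][c:7](-c2ccccc2)[cH:6]1`

`Fc1ccccc1[C:7]#[N+:8][S-:9].COC[C:3]#[CH:6]>>COC[c:3]1[s:9][n:8][c:7](-c2ccccc2F)[cH:6]1`

One class holds both reactions shown: taken from left to right as drawn, either one is a 1,3-dipolar cycloaddition of a nitrile sulfide to an alkyne.

The phenyl member and the 2-fluorophenyl member start from one and the same alkyne: a terminal carbon C6 that bears hydrogen, triple-bonded to C3, which carries a methoxymethyl group. The other molecule on each left-hand side is a nitrile sulfide, a chain of C7, N8 and S9 in which C7 bears an aryl group and is triple-bonded to N8, N8 is singly bonded to S9, N8 carries a formal positive charge and S9 a formal negative charge. The right-hand side of each reaction is one neutral molecule with a five-membered ring of S9, N8, C7, C6 and C3. This ring has two bonds that the left-hand side lacks: C7-C6 forms, joining the aryl-bearing carbon of the nitrile sulfide to the hydrogen-bearing end of the alkyne, and S9-C3 forms, joining sulfur to the alkyne carbon that carries the methoxymethyl group. Two triple bonds are gone, the one between C7 and N8 and the one between C6 and C3; each of these atom pairs stays bonded as a ring bond. The formal charges on N8 and S9 are gone as well. The one group changed from member to member is the aryl group on C7: phenyl in the phenyl member, 2-fluorophenyl in the 2-fluorophenyl member. On both sides it stands directly on C7, an atom whose bonds change. Its fluorine stands on the ring carbon next to the one bonded to C7, further off from the atoms whose bonds change.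

Only the level changes; the reaction energies stay electronic and in the gas phase; reaction energies are ranked with their signs, the more negative being the lower, and not ranked at 1.0 kcal/mol or less apart; a reaction energy is, for both members, the difference between the separate, relaxed molecules of the two sides, left-hand side subtracted from right-hand side; at neither level is a structure relaxed again: reactants and products stand as optimised at B3LYP-D3(BJ)/def2-SVP. The reaction energies at B3LYP/def2-SVP are -73.7 kcal/mol (the phenyl member) and -75.1 kcal/mol (the 2-fluorophenyl member): the 2-fluorophenyl member is lower in reaction energy by 1.4 kcal/mol. At B3LYP-D3(BJ)/def2-SVP the reaction energy of the phenyl member is -81.8 kcal/mol and that of the 2-fluorophenyl member -83.3 kcal/mol, so that the 2-fluorophenyl member lies 1.5 kcal/mol lower. The difference, the 2-fluorophenyl member's reaction energy less the phenyl member's, is what a formal exchange would cost or give: the 2-fluorophenyl member's reaction forwards together with the phenyl member's backwards. On going from B3LYP/def2-SVP to B3LYP-D3(BJ)/def2-SVP the reaction energy of the phenyl member shifts by -8.1 kcal/mol, the one of the 2-fluorophenyl member by -8.2 kcal/mol; with its sign, the difference is -1.4 kcal/mol before and -1.5 kcal/mol after the change, 0.1 kcal/mol apart. Within the class (434 counted pairs from 325 reactions), one reaction energy shifts by 8.4 kcal/mol and a pair's difference by 0.3 kcal/mol (median sizes); in eight pairs out of ten the difference changes by 0.9 kcal/mol at most; for the 262 pairs that can be ranked at B3LYP/def2-SVP, the ranking at B3LYP-D3(BJ)/def2-SVP is the same in 212, reversed in none and too close to call in 50; the pairs counted for the class include this pair. If a pair is a new one of this class, the difference at B3LYP/def2-SVP is kept as the estimate at B3LYP-D3(BJ)/def2-SVP, with 0.9 kcal/mol either way covering eight cases out of ten; in 212 of the 262 ranked pairs the lower member stays the same; single reaction energies are shifted at least twice as much, 8.4 kcal/mol against 0.3 kcal/mol in the median; agreement between the two settings is counted; the accuracy of either level is a separate matter. For this pair the rule is off by 0.1 kcal/mol, a miss within the 0.9 kcal/mol that covers eight pairs in ten; and the 2-fluorophenyl member keeps the lower reaction energy from B3LYP/def2-SVP to B3LYP-D3(BJ)/def2-SVP.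

How often such an estimate holds was counted on some computed cases of the class; for further cases it may hold less often.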